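`CC(C)[C@@]1(C)C[C@H:8]2[CH:3]=[CH:1][C@@H:7]1[N:2]=[N:5]2`

C7 carries the quaternary carbon with its isopropyl and methyl groups. C8 carries the methylene group that leads back to that same quaternary carbon. Between C7 and C8 run two bridges: one of two nitrogens, N2 and N5, joined by a double bond, and one of two carbons, C1 and C3, also joined by a double bond. The reaction as drawn is `CC(C)[C@@]1(C)C[C@H:8]2[CH:3]=[CH:1][C@@H:7]1[N:2]=[N:5]2>>CC(C)[C@@]1(C)C[CH:8]=[CH:3][CH:1]=[CH:7]1.[N:5]#[N:2]`.

As drawn, from left to right, this step is a retro-Diels-Alder loss of dinitrogen from the bicyclic adduct of an azine and an alkene.

What changes in the bonds? C8-N5 and N2-C7 break, and dinitrogen leaves. C8-C3 and C7-C1 rise to double bonds, C1-C3 drops to a single bond, and N5-N2 ends as the triple bond of dinitrogen.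

How high should the barrier be, and how far down should the step go? The forecaster reasoned that the two carbon-nitrogen bonds would break together. It reasoned that the barrier would come mainly from stretching those bonds ahead of any tightening of the nitrogen-nitrogen bond. It expected the reaction to run steeply downhill because the nitrogen-nitrogen bond would go from double to triple. The forecaster thought that opening the bicyclic skeleton would add to that.

Every number needs its convention: unless something else is named, barriers are counted from the reactant at its lowest located minimum and given in electronic energy, in the gas phase, at ωB97M-V/def2-TZVP//B3LYP-D3(BJ)/def2-SVP. The calculation finds a 10.5 kcal/mol barrier at ωB97M-V/def2-TZVP//B3LYP-D3(BJ)/def2-SVP in the gas phase, in electronic energy, above the reactant at its lowest located minimum. The blind forecast of 22.0 kcal/mol for the barrier in electronic energy above the reactant at its lowest located minimum at ωB97M-V/def2-TZVP//B3LYP-D3(BJ)/def2-SVP in the gas phase turned out 11.5 kcal/mol too high.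

Is that one number the whole answer? The same saddle point carries other numbers, one for each kind of energy. With zero-point energy the climb comes to an 8.6 kcal/mol barrier at ωB97M-V/def2-TZVP//B3LYP-D3(BJ)/def2-SVP in the gas phase, in electronic energy with zero-point energy, above the reactant at its lowest located minimum. Enthalpy brings an 8.8 kcal/mol barrier at ωB97M-V/def2-TZVP//B3LYP-D3(BJ)/def2-SVP in the gas phase, in enthalpy, above the reactant at its lowest located minimum. The free energy of activation is the enthalpy of activation minus the temperature times the entropy of activation, the quantity that enters the rate of a step. The harmonic treatment gives an 8.4 kcal/mol barrier at ωB97M-V/def2-TZVP//B3LYP-D3(BJ)/def2-SVP in the gas phase, in free energy (harmonic, 1 atm), above the reactant at its lowest located minimum. A treatment of the low modes and a change of standard state bring an 8.4 kcal/mol barrier at ωB97M-V/def2-TZVP//B3LYP-D3(BJ)/def2-SVP in the gas phase, in free energy (low modes after Grimme, 1 M), above the reactant at its lowest located minimum.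

What do other levels make of the same geometries? One set of structures, the saddle point and the minima on both sides as optimised at B3LYP-D3(BJ)/def2-SVP, gives a barrier in electronic energy above the reactant at its lowest located minimum in the gas phase of 7.1 kcal/mol at B3LYP-D3(BJ)/def2-SVP, 6.2 kcal/mol at B3LYP/6-31G(d), 10.8 kcal/mol at PBE0-D3(BJ)/def2-SVP and 10.5 kcal/mol at ωB97M-V/def2-TZVP. Set against B3LYP-D3(BJ)/def2-SVP, PBE0-D3(BJ)/def2-SVP//B3LYP-D3(BJ)/def2-SVP raises the barrier, counted from the reactant at its lowest located minimum, by 3.7 kcal/mol; both barriers are in electronic energy in the gas phase.

Does a continuum around the molecule move the barrier? The barrier, counted from the reactant at its lowest located minimum, rises by 1.1 kcal/mol on the way from the gas phase into a conductor-like polarizable continuum model of toluene, at B3LYP-D3(BJ)/def2-SVP, in electronic energy. The barrier, counted from the reactant at its lowest located minimum, rises by 2.0 kcal/mol on the way from the gas phase into a conductor-like polarizable continuum model of acetonitrile, at B3LYP-D3(BJ)/def2-SVP, in electronic energy.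

Where does the step lead? The path ends with a -39.0 kcal/mol reaction energy at ωB97M-V/def2-TZVP//B3LYP-D3(BJ)/def2-SVP in the gas phase, in electronic energy, between the minima at the two ends of the path. The blind forecast of -55.0 kcal/mol for the reaction energy in electronic energy between the separate, relaxed molecules of the two sides at ωB97M-V/def2-TZVP//B3LYP-D3(BJ)/def2-SVP in the gas phase turned out 17.1 kcal/mol too low.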